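Which bonds have to be made and broken in `O=[C:4]1[O:1][CH2:5][C@@H:6]1C(F)(F)F>>O=[C:4]=[CH:6]C(F)(F)F.[O:1]=[CH2:5]`?

The step drawn here, read from left to right, is a [2+2] cycloreversion of a beta-lactone to a ketene and a carbonyl compound.

Two bonds break, C6-C5 and O1-C4, and no bond forms between atoms that were apart. C6-C4 rises to a double bond, and C5-O1 rises to a double bond.

What is the reactant? `O=[C:4]1[O:1][CH2:5][C@@H:6]1C(F)(F)F` is a beta-lactone, a four-membered ring in which O1 is joined to C4 and C5, and C6 is joined to C4 and C5. C4 is the carbonyl carbon.

What sits on the carbons? C5 is a methylene carbon. C6 is the stereocentre, with one hydrogen and the trifluoromethyl group.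

What comes apart? `O=[C:4]=[CH:6]C(F)(F)F`, the ketene, holds C4 and C6; `[CH2:5]=[O:1]`, formaldehyde, holds C5 and O1.

Every barrier here is an electronic energy at B3LYP-D3(BJ)/def2-SVP; barriers are heights above the reactant at its lowest located minimum; nothing was optimised in a solvent model: the gas-phase geometries are kept, and the energy in such a model is computed on them as they are.

For this step the calculation gives a barrier of 56.8 kcal/mol in a conductor-like polarizable continuum model of acetonitrile and of 57.4 kcal/mol in the SMD (solvation model based on density) continuum model of acetonitrile: a change of +0.6 kcal/mol.

Taking the 167 counted steps of the class together, a median shift of +0.5 kcal/mol is found, and a span of +0.3 kcal/mol to +0.8 kcal/mol for eight of ten; this step is one of the counted; it lies within that span.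

When a further step of the class is taken up, add 0.5 kcal/mol to its barrier in the conductor-like model of acetonitrile to estimate the one in the SMD model of acetonitrile; the margin on that is 0.3 kcal/mol, the farthest that the span runs from its median; the margin is on the shift alone, not on how true either model is; with 0.3 kcal/mol of margin on 0.5 kcal/mol, eight cases of ten share the sign of the shift, while its size runs from +0.3 kcal/mol to +0.8 kcal/mol.

For the step at hand, 56.8 kcal/mol plus 0.5 kcal/mol gives 57.3 kcal/mol; in the SMD model of acetonitrile the calculation finds 57.4 kcal/mol; the gap, 0.1 kcal/mol, lies inside the margin; with nothing added the gap would be 0.6 kcal/mol.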